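Which bonds have to be made and broken? Read them off the labels: `C/[N:9]=[C:1](\C1OCCO1)[O:8][c:7]1ccccc1>>C[N:9]([C:1](C1OCCO1)=[O:8])[c:7]1ccccc1`. As drawn, from left to right, this step is a Chapman rearrangement. C7-N9 forms and C7-O8 breaks: C7 passes from O8 to N9. What is the molecule on the left? It is an imidate, in which C1 carries O8 by a single bond and N9 by a double bond. N9 bears a methyl group, and O8 links C1 to C7, one carbon of a phenyl ring. What else sits on C1? A dioxolane ring, bonded through its carbon between the two ring oxygens. That ring has five atoms, two of them oxygen. And the molecule on the right? It is an amide, with one molecule on each side and the same atoms in both. O8-C1 rises to a double bond, and C1-N9 drops to a single bond. Now take the reacting atoms one at a time. What are the neighbours of C7? On the left you find two ring carbons and O8; on the right, two ring carbons and N9. What about O8? It has two neighbours on the left, C1 and C7, and one on the right, C1. And N9? It has two neighbours on the left, C1 and the methyl carbon, and three on the right, C1, C7 and the methyl carbon. Neither side bears a formal charge. Nothing was optimised in a solvent model: the gas-phase geometries are kept, and the energy in such a model is computed on them as they are; the zero of every barrier is the reactant at its lowest located minimum; the level is B3LYP-D3(BJ)/def2-SVP throughout, and the kind of energy is electronic. This step's barrier stands at 40.9 kcal/mol in the gas phase and at 40.5 kcal/mol in a conductor-like polarizable continuum model of toluene; the shift with the change of medium is -0.4 kcal/mol. Looking at all 151 counted steps of this class, the shifts centre on a median of -1.1 kcal/mol, with eight of ten inside -1.9 kcal/mol to -0.6 kcal/mol; this step, itself counted, lies above that span. Should a further step of the class come up, the estimate of the barrier in the conductor-like model of toluene is the value in the gas phase less 1.1 kcal/mol, plus or minus 0.8 kcal/mol (so far does the span reach from its median); the margin tells how well the one medium's barrier can stand in for the other's, nothing on the continuum model's accuracy; at 0.8 kcal/mol the margin is over half of the median's 1.1 kcal/mol: the rule says which way the barrier shifts rather than how far. For the step at hand, 40.9 kcal/mol less 1.1 kcal/mol gives 39.8 kcal/mol, beside 40.5 kcal/mol computed in the conductor-like model of toluene; the gap, 0.7 kcal/mol, lies inside the margin; the barrier in the gas phase, left as it is, lies 0.4 kcal/mol from the value computed in the conductor-like model of toluene: nearer than the rule's estimate; the margin goes by the span's longer side, so a step past the end that lies nearer the median may still be inside it.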